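Take a good look at the reaction as drawn: `C/[N:3]=[N+:4](\C)[N-:2]C(=O)C(F)(F)F.C[C:5](C)=[CH2:9]>>C[N:3]1[N:4](C)[N:2](C(=O)C(F)(F)F)[C:5](C)(C)[CH2:9]1`. What sits on the atoms that react? Start with the chain of three nitrogens in `C/[N:3]=[N+:4](\C)[N-:2]C(=O)C(F)(F)F`. N3 carries a methyl group and is doubly bonded to N4. N4 carries a second methyl group and the formal positive charge. N2, at the other end of the chain, carries the formal negative charge and is bonded to a carbonyl carbon, and that carbon bears a trifluoromethyl group. You can see that the two ends of the chain carry different groups: a methyl group on N3, the carbonyl group on N2. Now the partner, `C[C:5](C)=[CH2:9]`. C9 is a methylene end with two hydrogens and no other group. C5 carries two methyl groups and no hydrogen.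

The step drawn here, read from left to right, is a 1,3-dipolar cycloaddition of an azimine to an alkene.

Which bonds change, then? Two bonds form. The new bond N3-C9 joins the nitrogen end with the methyl group to the methylene end of the alkene. The new bond N2-C5 joins the nitrogen with the carbonyl group to the carbon with the two methyl groups. N3-N4 drops to a single bond, and C9-C5 drops to a single bond.

What do you get? You get `C[N:3]1[N:4](C)[N:2](C(=O)C(F)(F)F)[C:5](C)(C)[CH2:9]1`, a five-membered ring. Read round it: N3, N4, N2, C5, C9 and back to N3. Every ring atom keeps the groups it came with: a methyl group on N3, a methyl group on N4, the carbonyl group with its trifluoromethyl group on N2, two methyl groups on C5. C9 is now a methylene group within the ring. The formal charges on N4 and N2 are gone as drawn, and the product is neutral at every atom. No atom leaves: the product holds every atom of both reactants.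

And at the saddle point? There N2, N3, N4, C5 and C9 form a ring of five atoms. How far have N3-C9 and N2-C5 come at that point, and where does this step stand among its like?

At B3LYP-D3(BJ)/def2-SVP in the gas phase: electronic energies, counted from the complex of the two partners; a bond's progress is the share made of its change in Wiberg bond order between the path's two ends. The step has a barrier of 15.9 kcal/mol and a reaction energy of -32.4 kcal/mol. The saddle point in numbers: N3-C9 1.99 Å (bond order 0.47) and N2-C5 2.35 Å (bond order 0.27). At the saddle point the two forming bonds have come 38% of their way on the mean; its class, 45 steps computed alike, has a median of 39%, with eight of ten from 35% to 41%: this step lies inside that span. Halved at the median of their reaction energies, -26.9 kcal/mol, these steps show a median of 38% at the saddle points of the more downhill half and of 40% in the other half: in this class the bonds have come less far at the saddle points of the more downhill steps; this step is of the more downhill half. Beside two other classes computed alike, from the most downhill on, each with its median reaction energy and the median of how far the bonds have come at its saddle points: an allylboration of an aldehyde, 67 steps: -36.4 kcal/mol, 38%; this step's class, 45 steps: -26.9 kcal/mol, 39%; a Chugaev elimination, 42 steps: +2.6 kcal/mol, 45%. On a next step of this step's class allow for 4 points to either side of the class's median: eight of ten or more of its steps lie within that; less far the more downhill that next step is.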